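`CC(=O)N(C)[C:9]([S:7][CH2:6][CH:5]=[CH2:3])=[CH2:2]`

Let us trace the ring of atoms in which the bonds change: C2, C3, C5, C6, S7, C9, and back round to C2. We write the reactant with its labels, `CC(=O)N(C)[C:9]([S:7][CH2:6][CH:5]=[CH2:3])=[CH2:2]`, and the product next to it, `CC(=O)N(C)[C:9](=[S:7])[CH2:2][CH2:3][CH:5]=[CH2:6]`. In the reactant, S7 joins C9 to the allyl chain through C6, and C9 carries the methylene end C2 as well as the amide nitrogen. The other terminus of the allyl chain is C3.

Reading one drawing against the other, C2-C3 forms and S7-C6 breaks. C9-S7 rises to a double bond, and so does C6-C5. C2-C9 drops to a single bond, and so does C5-C3. At the saddle point the reacting atoms form a ring of six atoms, and its shape is a chair.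

The saddle point and the minima on both sides were optimised at B3LYP-D3(BJ)/def2-SVP; the other levels on our board are single points on those structures. How high is the barrier at the geometry's own level, and what does each further level make of it?

We write one convention on the board: unless something else is named, an energy here is an electronic energy at B3LYP-D3(BJ)/def2-SVP in the gas phase, and a barrier is counted from the reactant at its lowest located minimum. For this sulfur-to-carbon shift of the allyl group the calculation gives a 19.1 kcal/mol barrier in electronic energy above the reactant at its lowest located minimum at B3LYP-D3(BJ)/def2-SVP in the gas phase. Across the step we write down a reaction energy of -10.2 kcal/mol in electronic energy between the separate, relaxed molecules of the two sides at B3LYP-D3(BJ)/def2-SVP in the gas phase.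

We keep the basis set and take the next name. Here we find a 24.6 kcal/mol barrier in electronic energy above the reactant at its lowest located minimum at ωB97X-D/def2-SVP//B3LYP-D3(BJ)/def2-SVP in the gas phase. Set against the geometry's own level, in electronic energy in the gas phase, the change from B3LYP-D3(BJ)/def2-SVP to ωB97X-D/def2-SVP//B3LYP-D3(BJ)/def2-SVP raises the barrier, counted from the reactant at its lowest located minimum, by 5.5 kcal/mol. The product side comes with a reaction energy of -11.1 kcal/mol in electronic energy between the separate, relaxed molecules of the two sides at ωB97X-D/def2-SVP//B3LYP-D3(BJ)/def2-SVP in the gas phase.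

Now we turn to the other basis set. The single points yield a 23.7 kcal/mol barrier in electronic energy above the reactant at its lowest located minimum at M06-2X/def2-TZVP//B3LYP-D3(BJ)/def2-SVP in the gas phase. As for the shift, in electronic energy in the gas phase, the change from B3LYP-D3(BJ)/def2-SVP to M06-2X/def2-TZVP//B3LYP-D3(BJ)/def2-SVP raises the barrier, counted from the reactant at its lowest located minimum, by 4.5 kcal/mol. Beside it stands a reaction energy of -8.6 kcal/mol in electronic energy between the separate, relaxed molecules of the two sides at M06-2X/def2-TZVP//B3LYP-D3(BJ)/def2-SVP in the gas phase.

One name is left on the board. Its entry is a 25.3 kcal/mol barrier in electronic energy above the reactant at its lowest located minimum at ωB97M-V/def2-TZVP//B3LYP-D3(BJ)/def2-SVP in the gas phase, and with it comes a reaction energy of -9.0 kcal/mol in electronic energy between the separate, relaxed molecules of the two sides at ωB97M-V/def2-TZVP//B3LYP-D3(BJ)/def2-SVP in the gas phase. For this one, in electronic energy in the gas phase, the change from B3LYP-D3(BJ)/def2-SVP to ωB97M-V/def2-TZVP//B3LYP-D3(BJ)/def2-SVP raises the barrier, counted from the reactant at its lowest located minimum, by 6.2 kcal/mol.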